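`C[CH:3]=[N+:9]=[N-:5].C[C:8]([N+](=O)[O-])=[CH2:1]`

Start with the bonds to be made and broken, C3-C1 and N5-C8 on the making side, and read them off this reaction: `C[CH:3]=[N+:9]=[N-:5].C[C:8]([N+](=O)[O-])=[CH2:1]>>C[C@@H:3]1[N:9]=[N:5][C@@:8](C)([N+](=O)[O-])[CH2:1]1`. As drawn, from left to right, this step is a 1,3-dipolar cycloaddition of a diazo compound to an alkene. What stands on the left? The diazo compound, `C[CH:3]=[N+:9]=[N-:5]`, is a chain running from C3 through N9 to N5. C3 carries a methyl group and one hydrogen and is double-bonded to N9; N9 bears the positive formal charge and the terminal N5 the negative one. The alkene, `[CH2:1]=[C:8](C)[N+](=O)[O-]`, has a methylene end at C1, and C8 carries a methyl group and a nitro group. What stands on the right? One molecule, `C[C@H:3]1[CH2:1][C@:8](C)([N+](=O)[O-])[N:5]=[N:9]1`, with a ring of five atoms: C3, N9, N5, C8 and C1. Here C3-C1 joins the diazo carbon to the methylene end, and N5-C8 joins the terminal nitrogen to the carbon with the nitro group. Is any bond broken outright? No atom leaves its partner: C3-N9 drops to a single bond, and C1-C8 drops to a single bond. The formal charges on N9 and N5 are gone. What sits at the ring carbons? C3 has its methyl group and hydrogen, C1 has two hydrogens, and C8 has its methyl and nitro groups and no hydrogen. C3 and C8 are each drawn with a defined configuration. A reaction energy is the difference between the separate, relaxed molecules of the two sides; the energies are electronic, in the gas phase; only the level of the energy changes: the geometries are those of B3LYP-D3(BJ)/def2-SVP. The reaction energy of this step is -35.6 kcal/mol at B3LYP-D3(BJ)/def2-SVP, -42.0 kcal/mol at ωB97M-V/def2-TZVP: a shift of -6.4 kcal/mol. Among the 719 steps counted for this class, the median shift is -5.9 kcal/mol, with eight of ten between -7.4 kcal/mol and -4.4 kcal/mol; among those counted, this step lies inside that span. With a further step of this class in hand, its reaction energy at B3LYP-D3(BJ)/def2-SVP less 5.9 kcal/mol stands for the one at ωB97M-V/def2-TZVP, with a margin of 1.5 kcal/mol (how far the span above reaches from its median); that margin is on the change of level alone. This step by the rule: -35.6 kcal/mol less 5.9 kcal/mol comes to -41.5 kcal/mol, where ωB97M-V/def2-TZVP gives -42.0 kcal/mol, 0.5 kcal/mol away, inside the margin.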